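`C[CH:6](C)C.[H]/N=[C-:5]/[NH+:1]=[N:3]\C`

Three methyl groups sit on C6 and one methyl group on N3 in the reaction as drawn, `C[CH:6](C)C.[H]/N=[C-:5]/[NH+:1]=[N:3]\C>>[H]/N=[C:5](/[NH:1][NH:3]C)[C:6](C)(C)C`. Sorted by what happens to the bonds, this step stands with steps that start from two molecules, from a public data set, recomputed alike, in which likewise a carbon-carbon bond forms, a hydrogen-nitrogen bond forms, a carbon-hydrogen bond breaks and a nitrogen-nitrogen double bond becomes a single bond. The class takes in which changing bonds share an atom and leaves out all else in a structure; in size the members go up to 9 non-hydrogen atoms. The alkane is isobutane, and its central carbon C6 bears H6 beside those three methyl groups. The other molecule is an open chain of five heavy atoms, with a formal negative charge on C5 and a formal positive charge on N1. At one end of that chain stands an imine group whose nitrogen bears one hydrogen and is doubly bonded to C5. C5 has a single bond to N1, N1 bears one hydrogen and has a double bond to N3, and the methyl group on N3 ends the chain. C5 and N3 are the two ends of the three-atom unit that takes up the fragments of the alkane. The C6-H6 bond breaks. The C6-C5 bond forms at one end of that unit, and the N3-H6 bond forms at the other. N1-N3 drops to a single bond. In the product, which carries no formal charge as drawn, C5 bears a tert-butyl group, and N3 bears the former H6 beside its methyl group. The geometries come from B3LYP-D3(BJ)/def2-SVP; the barriers, electronic energies in the gas phase, count from the separated molecules. 25.0 kcal/mol at B3LYP-D3(BJ)/def2-SVP, 27.2 kcal/mol at ωB97M-V/def2-TZVP: this step's barrier moves by +2.2 kcal/mol between the two. For that change the class's median is +2.3 kcal/mol over 44 steps computed alike; eight of ten lie between +0.8 kcal/mol and +4.4 kcal/mol; this step lies inside that span. For a next step of this class computed alike, add the class's median to its barrier at B3LYP-D3(BJ)/def2-SVP and allow 2.1 kcal/mol either way for the barrier at ωB97M-V/def2-TZVP: eight of ten or more of the counted steps lay inside. With nothing added this step's barriers at B3LYP-D3(BJ)/def2-SVP and at ωB97M-V/def2-TZVP lie 2.2 kcal/mol apart; adding the median gives 27.3 kcal/mol and leaves 0.1 kcal/mol: within the allowance. The 44 steps counted include this step.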